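`O=C1N[CH2:4][CH2:1][NH:6]1`

The bonds at issue are C4-H1, C1-H1 and C4-C1, in the reaction `O=C1N[CH2:4][CH2:1][NH:6]1>>O=C(N[CH3:4])[NH+:6]=[CH-:1]`. What changes in this step is this: a carbon-hydrogen bond forms, a carbon-carbon bond breaks, a carbon-hydrogen bond breaks and a carbon-nitrogen single bond becomes a double bond; the class of this step holds steps that start from one molecule, taken from two public data sets and computed anew, that share one pattern of such changes with it. Of a structure only the changing bonds, and which of them have an atom in common, decide on membership; 10 non-hydrogen atoms is the largest member's size.

What is the starting molecule? It is a cyclic urea: a five-membered ring of the carbonyl carbon, two nitrogens and two methylene carbons. Each ring nitrogen bears one hydrogen.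

Which atoms carry the reacting bonds? C1 and C4 are the two methylene carbons, joined by C4-C1. C1 bears H1 and a second hydrogen, and it is bonded to N6. C4 bears two hydrogens and is bonded to the other ring nitrogen. N6 stands between C1 and the carbonyl carbon.

Where does H1 go? C1-H1 breaks and C4-H1 forms. C4-C1 breaks in the same step and the ring opens. C1-N6 rises to a double bond.

What is new in the product? It is an open chain, in which C4 is a methyl group on the nitrogen that was its neighbour in the ring. C1 bears one hydrogen and a formal negative charge, and N6 bears one hydrogen and a formal positive charge.

What shape do the reacting atoms take at the saddle point? Three of the four named atoms form a ring there, and the fourth lies outside it.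

In this class one molecule passes through the saddle point; level, geometries and harmonic frequencies: B3LYP-D3(BJ)/def2-SVP, gas phase; both barriers count from the minimum at the reactant end of the path. The zero-point energy is the vibrational energy left at absolute zero; the saddle point's share less the starting point's is added to the electronic barrier. This step's barrier goes from 87.2 kcal/mol in electronic energy to 82.7 kcal/mol with zero-point energy: by -4.5 kcal/mol.

Among 89 steps of this class the correction runs from -5.6 kcal/mol to -4.2 kcal/mol in four cases of five, with -5.0 kcal/mol as its median; the step told here lies inside that range. For a further step of the class: its electronic barrier less 5.0 kcal/mol, margin 0.8 kcal/mol: enough in at least four of five counted steps. What the median correction gives here, 82.2 kcal/mol, misses the computed 82.7 kcal/mol by 0.5 kcal/mol: inside the margin.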